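`C[CH:3]=[C:2]=O.COC[CH:1]=[O:5]`

Two bonds have to be made here: C3-C1 forms, and C2-O5 forms. In the same step, C3-C2 drops to a single bond and C1-O5 drops to a single bond. In `C[CH:3]=[C:2]=O`, C3 carries the methyl group and is doubly bonded to C2, which also holds a doubly bonded oxygen. In `COC[CH:1]=[O:5]`, C1 carries the methoxymethyl group and is doubly bonded to O5. The product `COC[C@@H]1OC(=O)[C@H]1C` holds a four-membered ring with one oxygen in it.

The saddle point between these two sides and the minima around it were optimised at B3LYP-D3(BJ)/def2-SVP, in the gas phase. Every other level named below is a single point on those structures. How far does the barrier of this step differ from level to level, with the structures kept? And how far does the reaction energy differ? Energies are given in electronic energy at B3LYP-D3(BJ)/def2-SVP in the gas phase, unless something else is named, and a barrier is counted from the separated molecules.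

What does a change of basis set with the same functional do to this saddle point? Set against B3LYP-D3(BJ)/def2-SVP, B3LYP-D3(BJ)/6-31G(d)//B3LYP-D3(BJ)/def2-SVP lowers the barrier, counted from the separated molecules, by 1.3 kcal/mol, both in electronic energy in the gas phase.

What does M06-2X/6-31G(d) do to it? Set against B3LYP-D3(BJ)/def2-SVP, M06-2X/6-31G(d)//B3LYP-D3(BJ)/def2-SVP raises the barrier, counted from the separated molecules, by 2.1 kcal/mol, both in electronic energy in the gas phase.

And what does M06-2X/def2-TZVP do, where the basis set is changed as well? Set against B3LYP-D3(BJ)/def2-SVP, M06-2X/def2-TZVP//B3LYP-D3(BJ)/def2-SVP raises the barrier, counted from the separated molecules, by 4.7 kcal/mol, both in electronic energy in the gas phase.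

These are shifts, and the next question is how high the barrier itself stands at each level. Keeping the structures of the saddle point and of the minima on both sides as B3LYP-D3(BJ)/def2-SVP gave them, the barrier in electronic energy above the separated molecules in the gas phase is 18.1 kcal/mol at B3LYP-D3(BJ)/def2-SVP, 16.8 kcal/mol at B3LYP-D3(BJ)/6-31G(d), 20.2 kcal/mol at M06-2X/6-31G(d) and 22.9 kcal/mol at M06-2X/def2-TZVP.

One question remains, and it concerns the two ends of the step: what separates `COC[C@@H]1OC(=O)[C@H]1C` from the two starting molecules in energy? The calculation arrives at a reaction energy in electronic energy between the separate, relaxed molecules of the two sides at B3LYP-D3(BJ)/def2-SVP in the gas phase that comes to -36.3 kcal/mol. With the basis set changed, the next entry is a reaction energy in electronic energy between the separate, relaxed molecules of the two sides at B3LYP-D3(BJ)/6-31G(d)//B3LYP-D3(BJ)/def2-SVP in the gas phase that comes to -36.9 kcal/mol. On the same structures, there is then a reaction energy in electronic energy between the separate, relaxed molecules of the two sides at M06-2X/6-31G(d)//B3LYP-D3(BJ)/def2-SVP in the gas phase that comes to -41.1 kcal/mol. The remaining level brings a reaction energy in electronic energy between the separate, relaxed molecules of the two sides at M06-2X/def2-TZVP//B3LYP-D3(BJ)/def2-SVP in the gas phase that comes to -35.2 kcal/mol.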